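Student: If I only have the two drawn structures, how high is the barrier for this ring closure, and what does the transition state look like?

Tutor: The forecaster thought at once of a dipole adding across a double bond in a single step. Let me put the molecules down before following that thought. Partner A is `C=CC[N+:8](=[CH2:9])[O-:6]`, which bears O6, N8 and C9, and partner B is `[CH2:3]=[CH:1]NC(C)=O`, which bears C1 and C3. The whole reaction is `C=CC[N+:8](=[CH2:9])[O-:6].CC(=O)N[CH:1]=[CH2:3]>>C=CC[N:8]1[CH2:9][C@H:1](NC(C)=O)[CH2:3][O:6]1`. As drawn, C9-C1 forms and O6-C3 forms, and the product `C=CC[N:8]1[CH2:9][C@H:1](NC(C)=O)[CH2:3][O:6]1` carries a new ring of five atoms made of carbon, nitrogen and oxygen. The acetamido group stands on C1, and C3 is the terminal methylene end of that double bond.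

Now the reasoning toward the guesses. The forecaster judged that the unsubstituted carbon end of the dipole should be a reactive terminus. It reasoned that the acetamido nitrogen would push electron density toward the terminal carbon. The forecaster argued that the pairing of ends asked for here would run against that polarization, so the barrier should sit somewhat above that of the best-matched orientation. For the geometry, the forecaster expected the carbon-oxygen bond to be the slightly more advanced one, since density would gather on the terminal carbon. The carbon-carbon bond was expected to be slightly longer, since it would have to form at the substituted carbon. The forecaster pictured both distances as beyond final bond lengths with the ring already taking shape, so the transition state should lie centrally between the two sides.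

Let us turn to the calculation, geometry to begin with. The reacting atoms form a ring of five atoms at the saddle point, in the exo arrangement, and the optimised structure has C9-C1 at 2.13 Å at the transition state. The forecast of 2.20 Å for C9-C1 is 0.07 Å longer than the calculated value and counts as a hit. The other new contact appears with O6-C3 at 2.06 Å. On that carbon-oxygen distance, the forecast of 2.12 Å for O6-C3 is 0.06 Å longer than the calculated value and counts as a hit.

How far have the two bonds come at that point? A word on the measures is needed: the bond orders are of Wiberg's kind, in the IAO basis and the charges are IAO charges, at B3LYP-D3(BJ)/def2-SVP. By these measures C9-C1 has made 43% of its change in bond order at the transition state, and O6-C3 has made 42% of its change in bond order. As for where the saddle point lies, the blind forecast that the transition state would be central holds: this is a central transition state.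

That leaves the height of the climb. The convention comes beforehand: energies are given in enthalpy at M06-2X/def2-TZVP//B3LYP-D3(BJ)/def2-SVP in the gas phase, unless something else is named, and a barrier is counted from the separated molecules. Computed on that footing, the reaction has a barrier in enthalpy above the separated molecules at M06-2X/def2-TZVP//B3LYP-D3(BJ)/def2-SVP in the gas phase that comes to 15.9 kcal/mol. The blind forecast of 15.0 kcal/mol for the barrier in enthalpy above the separated molecules at M06-2X/def2-TZVP//B3LYP-D3(BJ)/def2-SVP in the gas phase lies 0.9 kcal/mol under the calculated value and counts as a hit.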